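`CC(=O)c1ccc([C:8](=O)[O:3]/[CH:2]=[CH:6]\[C:7](C)=[O:5])cc1>>CC(=O)c1ccc([C:8](=O)[O:5]/[C:7](C)=[CH:6]\[CH:2]=[O:3])cc1`

`CC(=O)OC[C:8](=O)[O:3]/[CH:2]=[CH:6]\[C:7](C)=[O:5]>>CC(=O)OC[C:8](=O)[O:5]/[C:7](C)=[CH:6]\[CH:2]=[O:3]`

Taken from left to right as drawn, each of the two reactions is a 1,5-shift of an acyl group between the two oxygens of an enol ester of a 1,3-dicarbonyl compound.

Same in both members: a chain of five atoms, O3, C2, C6, C7 and O5, with a methyl group on C7, plus an acyl carbon, C8, that carries its own carbonyl oxygen. The left-hand side of the 4-acetylphenyl member and of the acetoxymethyl member is an enol ester through O3: C8 is bonded to O3, the enol double bond lies between C2 and C6, and C7 with O5 is a methyl ketone. The right-hand side of each is an enol ester through O5, with the enol double bond between C7 and C6, and C2 with O3 is an aldehyde. The new bond in both reactions is O5-C8, and O3-C8 is lost. As drawn, C7-C6 and C2-O3 each rise to a double bond, and O5-C7 and C6-C2 each drop to a single bond.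

The one group that differs stands on C8. In the 4-acetylphenyl member it is bonded through a carbon of the six-membered ring, with the acetyl group para to that carbon. In the acetoxymethyl member it is bonded through the methylene carbon, which bears the acetoxy oxygen. On both sides the group sits directly on C8, an atom whose bonds change; the neighbouring reacting oxygen is O3 on the left-hand side and O5 on the right-hand side.

Only the level changes; the reaction energies stay electronic and in the gas phase; two reaction energies within 1.0 kcal/mol of each other are too close to call; otherwise the more negative one is named as the lower; the same structures, those optimised at B3LYP-D3(BJ)/def2-SVP, are used at both levels; right-hand side less left-hand side, taken between the reactant and the product, each at its lowest located minimum: that is either member's reaction energy.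

At B3LYP-D3(BJ)/def2-SVP, 3.5 kcal/mol is computed as the reaction energy of the 4-acetylphenyl member, 2.6 kcal/mol as that of the acetoxymethyl member; with a difference of 0.9 kcal/mol no lower member is named.

The reaction energies at B3LYP-D3(BJ)/def2-TZVP are 4.8 kcal/mol (the 4-acetylphenyl member) and 2.5 kcal/mol (the acetoxymethyl member): the acetoxymethyl member is lower in reaction energy by 2.3 kcal/mol.

Subtracting the 4-acetylphenyl member's reaction energy from the acetoxymethyl member's gives the energy of a formal exchange: the acetoxymethyl member's reaction forwards, the 4-acetylphenyl member's backwards.

From B3LYP-D3(BJ)/def2-SVP to B3LYP-D3(BJ)/def2-TZVP, +1.3 kcal/mol is the shift of the 4-acetylphenyl member's reaction energy and -0.1 kcal/mol that of the acetoxymethyl member's; the difference between the two changes by 1.4 kcal/mol, from -0.9 kcal/mol to -2.3 kcal/mol.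

From 233 reactions of this class 309 pairs were formed and counted: the median sizes are 0.4 kcal/mol for the shift of a reaction energy and 0.2 kcal/mol for the change of a difference; in eight pairs out of ten the change stays at 1.0 kcal/mol or less; a lower member is named at B3LYP-D3(BJ)/def2-SVP in 83 pairs; at B3LYP-D3(BJ)/def2-TZVP that member stays lower in 58, gives way in none, and the call is too close in 25; this pair is one of the pairs counted for the class.

For a pair of the class that was not counted, the difference at B3LYP-D3(BJ)/def2-SVP serves as the estimate at B3LYP-D3(BJ)/def2-TZVP, to within 1.0 kcal/mol eight times out of ten; the lower member stays the lower in 58 of 83 pairs that can be ranked; single reaction energies are shifted at least twice as much, 0.4 kcal/mol against 0.2 kcal/mol in the median; what is measured is the change of level, not the error of either level.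

In this pair the difference changes by 1.4 kcal/mol, outside the rule's 1.0 kcal/mol; no ranking can be given at B3LYP-D3(BJ)/def2-SVP; at B3LYP-D3(BJ)/def2-TZVP the acetoxymethyl member is the lower.

How often such an estimate holds was counted on some computed cases of the class; for further cases it may hold less often.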